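Start with the groups around the reacting atoms, as drawn: `C[C:4]([CH3:1])=[C:7](C)[CH-:10][N+:5]#[C:9]c1ccco1>>C[C:4](=[CH2:1])/[C:7](C)=[CH:10]\[N:5]=[CH:9]\c1ccco1`. The step drawn here, read from left to right, is a [1,6] shift of hydrogen from a methyl group, cis to the dipole on the far carbon of the vinyl group, to the nitrile carbon of a C-vinyl nitrile ylide, giving a 2-azatriene. On the left, C1 is a methyl carbon carrying H1, and it stands on C4, which also bears a second methyl group. C4 is double-bonded to C7, and C7 carries a methyl group of its own along with C10. C10 has one hydrogen and the formal negative charge, and it is joined to N5, which has the formal positive charge. N5 is triple-bonded to C9, and C9 has no hydrogen: its other partner is a furan ring, attached through the ring carbon next to oxygen. In the step, H1 passes from C1 to C9: H1-C1 breaks and H1-C9 forms. C1-C4 rises to a double bond, with C1 as a methylene end. C4-C7 drops to a single bond. C7-C10 rises to a double bond. The link between N5 and C9 is a double bond on the right, and C9 there holds the former H1 and the furan ring. The right-hand molecule carries no formal charges. The barriers told here are electronic energies, all at B3LYP-D3(BJ)/def2-SVP; every barrier is taken from the reactant at its lowest located minimum; no structure was relaxed in a solvent model: each such model acts on the gas-phase geometries as they are. This step's barrier is 12.5 kcal/mol in the gas phase and 13.0 kcal/mol in a conductor-like polarizable continuum model of toluene: the change of medium shifts the barrier by +0.5 kcal/mol. Across the 166 steps counted in this class, eight of ten shifts lie from +0.4 kcal/mol to +0.8 kcal/mol, around a median of +0.6 kcal/mol; this step, itself counted, lies within that span. With a further step of the class in view, to get the barrier in the conductor-like model of toluene, add 0.6 kcal/mol to the one in the gas phase; the margin that goes with the estimate is 0.2 kcal/mol, the span's greatest distance from the median; the margin is on the shift alone, not on how true the continuum model is. Carried out on this step, the rule gives 12.5 kcal/mol plus 0.6 kcal/mol, that is 13.1 kcal/mol; the barrier computed in the conductor-like model of toluene is 13.0 kcal/mol, and that leaves 0.1 kcal/mol, inside the margin; the barrier in the gas phase, left as it is, lies 0.5 kcal/mol from the value computed in the conductor-like model of toluene.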